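`C[C:8](=[O:9])[C:6](c1ccco1)=[C:7]=[O:5].C[CH:4]=[O:1]>>C[C:8]1=[C:6](c2ccco2)[C:7](=[O:5])[O:1][C@H:4](C)[O:9]1`

`C[C:8](=[O:9])[C:6](C1CCC1)=[C:7]=[O:5].C[CH:4]=[O:1]>>C[C:8]1=[C:6](C2CCC2)[C:7](=[O:5])[O:1][C@H:4](C)[O:9]1`

Taken from left to right as drawn, the one reaction is a [4+2] cycloaddition of an alpha-oxoketene with a carbonyl compound to a 1,3-dioxin-4-one and so is the other.

Swap one group and one reaction becomes the other: the 2-furyl member carries a 2-furyl ring on C6, and the cyclobutyl member carries a cyclobutyl ring on that same carbon. On the left-hand side of each stand two separate molecules. One is the alpha-oxoketene, a chain in which C6 links the ketene carbon C7, doubly bonded to O5, to the acetyl carbon C8, doubly bonded to O9. The other is acetaldehyde, with its carbonyl carbon C4 and its oxygen O1. On the right-hand side stands one molecule, built around a six-membered ring. Read round that ring, the atoms are C8, C6, C7, O1, C4 and O9. The right-hand side has two new single bonds, O9-C4 and C7-O1. No link between two atoms is gone altogether: O9-C8, C6-C7 and C4-O1 each drop to a single bond, and C8-C6 rises to a double bond. The changed group sits directly on C6, an atom whose bonds change, on both sides: beside the ketene carbon C7 on the left, and on the ring's carbon-carbon double bond on the right.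

A reaction energy is, for both members, the difference between the separate, relaxed molecules of the two sides, left-hand side subtracted from right-hand side; reaction energies are ranked with their signs, the more negative being the lower, and not ranked at 1.0 kcal/mol or less apart; at neither level is a structure relaxed again: reactants and products stand as optimised at B3LYP-D3(BJ)/def2-SVP; the four reaction energies are electronic energies, computed for the gas phase.

Taken at B3LYP/def2-SVP, the reaction energy is -31.3 kcal/mol in the 2-furyl member's case and -29.0 kcal/mol in the cyclobutyl member's: a difference of 2.3 kcal/mol, and the 2-furyl member lies lower.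

The 2-furyl member has a reaction energy of -36.6 kcal/mol at B3LYP-D3(BJ)/def2-SVP, the cyclobutyl member one of -34.1 kcal/mol; the two differ by 2.5 kcal/mol, with the 2-furyl member the lower.

On paper, the cyclobutyl member's reaction forwards and the 2-furyl member's backwards add up to an exchange, whose energy is the cyclobutyl member's reaction energy less the 2-furyl member's.

The 2-furyl member's reaction energy shifts by -5.3 kcal/mol between B3LYP/def2-SVP and B3LYP-D3(BJ)/def2-SVP; the cyclobutyl member's shifts by -5.1 kcal/mol; the difference was +2.3 kcal/mol and becomes +2.5 kcal/mol: a change of 0.2 kcal/mol.

The count for this class covers 824 pairs built from 468 reactions: by size, reaction energies shift by 5.6 kcal/mol in the median and differences change by 0.5 kcal/mol; eight in ten differences change by no more than 1.1 kcal/mol; of 568 pairs with a lower member at B3LYP/def2-SVP, that member is still the lower at B3LYP-D3(BJ)/def2-SVP in 499, the other one in 1, and the call is too close in 68; that count includes this pair.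

For one more pair from the class, take the difference at B3LYP-D3(BJ)/def2-SVP to be its value at B3LYP/def2-SVP: within 1.1 kcal/mol of that value eight times out of ten; the ranking is kept in 499 of 568 ranked pairs; the 0.5 kcal/mol of a difference compares with 5.6 kcal/mol for a reaction energy on its own: at least double; whether either level is right in itself, these counts do not say.

This pair's own difference changes by 0.2 kcal/mol between the two settings, within the rule's 1.1 kcal/mol; the ranking is the same both times: the 2-furyl member lies lower at B3LYP/def2-SVP and at B3LYP-D3(BJ)/def2-SVP.

How often such an estimate holds was counted on some computed cases of the class; for further cases it may hold less often.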